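I begin with the reaction as drawn: `c1(ccccc1)-n1c(=O)c2c[c:9]([F:1])cn2nc1[C@H](C)Nc1c(C#N)c(ncn1)N.[n-:6]1cccn1>>c1(ncnc(c1C#N)N[C@@H](C)c1n(c(=O)c2c[c:9](-[n:6]3cccn3)cn2n1)-c1ccccc1)N.[F-:1]`. The substrate carries a fused pair of rings, one five-membered and one six-membered. The ring with the carbonyl group also bears a phenyl group on nitrogen. C9 stands in the other ring, and it carries F1. Both ring neighbours of C9 are carbons that bear hydrogen. N6 holds the formal negative charge of the pyrazolide, and its ring neighbours are a nitrogen and a carbon. Reading across the arrow, C9-N6 forms and C9-F1 breaks. F1 leaves as fluoride. What happens here is an attack of an anionic nucleophile at a halogen-bearing aromatic carbon.

Now my questions. How high is the barrier of this step? In which kind of energy do I quote it? From which zero do I count it?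

I pin down the setting: numbers mean gas-phase electronic energy, counted from the separate molecules, save where noted. Behind both energies and geometries stands OrbMol v2 (a neural network potential). I take the bare number now. The calculation finds a barrier of 11.6 kcal/mol in electronic energy above the isolated molecules. A single starting conformer lies behind the barrier.

Next I change the kind of energy. The treatment of low modes after Grimme gives each vibration an entropy between that of a harmonic oscillator and that of a free rotor, closer to the rotor the softer the vibration, and it keeps zero-point energy and enthalpy harmonic. The barrier measured from the isolated molecules goes up by 14.0 kcal/mol once free energy (Grimme's treatment of low modes, 1 atm and 298 K) is used instead of electronic energy. I write that down as a barrier of 25.6 kcal/mol in free energy above the isolated molecules.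

Now the zero. Two partners offer two of them: the molecules apart, or the pair in contact. I commit to comparing both. From the two partners' complex the electronic barrier is 26.0 kcal/mol higher than from the separated molecules. The second zero gives a barrier of 37.6 kcal/mol in electronic energy above the partners' complex. In free energy I get a barrier of 36.6 kcal/mol in free energy above the complex of the two partners.

Where does the step lead? This step has a -4.6 kcal/mol reaction energy in electronic energy from the first minimum to the last, where the products lie together as one complex (a count from the complex of the reactants, not from the isolated molecules). The potential approximates ωB97M-V/def2-TZVPD. A shift fitted to DFT on like steps lowered the energy of the saddle point by three tenths of a kcal/mol.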